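Which bonds have to change when this molecule splits in two, `C[C@:2]1(c2ccccn2)[CH2:4][O:7][C:6]1=O>>C[C:2](c1ccccn1)=[C:6]=O.[CH2:4]=[O:7]`?

Two bonds have to break, C2-C4 and O7-C6, and the two bonds C2-C6 and C4-O7 stay in place while each rises to a double bond. As drawn, from left to right, this step is a [2+2] cycloreversion of a beta-lactone to a ketene and a carbonyl compound.

Let us go through the drawing patiently. The reactant has a four-membered ring, which runs C2, C4, O7, C6 and back to C2. O7 is the one oxygen in that ring. C6 is the carbonyl carbon of the lactone, and it carries a second oxygen outside the ring through a double bond. C4 is a methylene carbon, with two hydrogens, and it links C2 to O7. C2 is a quaternary carbon: besides its two ring bonds to C4 and C6, it bears a methyl group and a pyridine ring, joined through the ring carbon next to the pyridine nitrogen. These four different neighbours make C2 a stereocentre, and the drawing gives one configuration there. The methyl group and the pyridine ring stand outside the list of changing bonds.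

Cutting C2-C4 and O7-C6 divides the ring into two fragments of two ring atoms each. One fragment is the ketene, with a new double bond from C2 to C6; C2 now bears just the methyl group and the pyridine ring, and is a stereocentre no more. The other fragment is formaldehyde, with C4 doubly bonded to O7.

Electronic energies in the gas phase, barriers from the reactant at its lowest located minimum; both levels on geometries from B3LYP-D3(BJ)/def2-SVP. 58.3 kcal/mol at B3LYP/def2-SVP, 57.2 kcal/mol at B3LYP-D3(BJ)/def2-SVP: this step's barrier moves by -1.1 kcal/mol between the two. Of its class 164 steps are computed alike: for them that move has a median of -0.6 kcal/mol, and eight of ten lie between -1.1 kcal/mol and 0.0 kcal/mol: this step lies at the lower edge of that span. The barrier at B3LYP/def2-SVP with the class's median added came within 0.6 kcal/mol of the barrier at B3LYP-D3(BJ)/def2-SVP in eight of ten or more of these steps: allow for as much on a next step of the class. For this step the sum is 57.7 kcal/mol and the barrier at B3LYP-D3(BJ)/def2-SVP 57.2 kcal/mol: 0.5 kcal/mol apart, within the allowance; with nothing added the two barriers lie 1.1 kcal/mol apart; this step is one of the 164 steps counted.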